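Let us start with what the forecaster could see, and what not. It had the two drawn structures, the list of bonds that change, the method and the medium. It had no number at all. On the board we put the reactant, `C=[C:9]([CH:8]=[C:4](C)C)[NH:6]N`, and beside it the product, `C=[C:9]1[CH-:8][C:4](C)(C)[N@@H+:6]1N`. Reading the drawings is free to everyone. N6 carries a hydrogen and a second nitrogen and is attached to C9. C9 also carries an exocyclic methylene group and is joined to C8. C4, at the other side of C8, carries two methyl groups. In the product N6-C4 forms, and the ring that closes has four atoms: N6, C9, C8 and C4. As drawn, N6 ends with a positive formal charge and C8 with a negative one.

Now the forecast. The forecaster reasoned that nothing in an isolated molecule would stabilise the separated charges of the product. It expected the product to lie high above the reactant for that reason. The forecaster argued that N6 would have to approach C4 at a poor angle for overlap in so small a ring. It thought the two methyl groups on C4 should make that carbon less inviting to the nitrogen lone pair. It reasoned that the lone pair would be partly tied up toward the neighbouring alkene at C9. The forecaster judged that the negative charge on C8 could spread toward the exocyclic methylene, and it thought that this relief would not offset the cost. From all this the forecaster concluded that the transition state should look like the product, with the new bond already short.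

Then we turn to the calculation, geometry before energy. The saddle point has the reacting atoms in a ring of four, and the calculation gives a single imaginary frequency of 483i cm-1. For the new bond it gives an N6-C4 distance of 1.85 Å at the transition state, against an N6-C4 distance of 1.57 Å at the product end of the path. A word on conventions before we look at bonding: the bond orders are of Wiberg's kind, in the IAO basis and the charges are IAO charges, at B3LYP-D3(BJ)/def2-SVP. At the saddle point we find N6-C4 with a bond order of 0.58 at the transition state, and N6-C4 stands at 68% of its change in bond order. The two carbon-carbon bonds of the chain come out as C4-C8 with a bond order of 1.17 and C9-C8 with a bond order of 1.33. On the course of events, along the path the bonds change in one stage. For the charges the calculation gives -0.26 e on N6 at the reactant end of the path and 0.04 e on C4. At the saddle point they are -0.10 e on N6 at the transition state and 0.20 e on C4.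

Now we need energies, and the convention is this: what follows is electronic energy at ωB97M-V/def2-TZVP on geometries from B3LYP-D3(BJ)/def2-SVP in the gas phase wherever nothing else is named, with each barrier counted from the minimum at the reactant end of the path. The calculation gives a 62.4 kcal/mol barrier in electronic energy above the minimum at the reactant end of the path at ωB97M-V/def2-TZVP//B3LYP-D3(BJ)/def2-SVP in the gas phase. For the step as a whole it gives a reaction energy of 52.8 kcal/mol in electronic energy between the minima at the two ends of the path at ωB97M-V/def2-TZVP//B3LYP-D3(BJ)/def2-SVP in the gas phase.

That leaves the verdicts, item by item. On the length of the new bond: the blind forecast of 1.85 Å for N6-C4 at the transition state came out exactly right, which counts as a hit. On the position of the saddle point along the path: the blind forecast that the transition state would be late holds: the transition state is late. On the height of the barrier: the blind forecast of 42.0 kcal/mol for the barrier in electronic energy above the minimum at the reactant end of the path at ωB97M-V/def2-TZVP//B3LYP-D3(BJ)/def2-SVP in the gas phase came out 20.4 kcal/mol too low.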